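Start with what the forecaster could see: the structures, the list of bonds that change, the level and the medium, and not one number from the calculation. You are sitting in the same seat now, so look at the reaction as drawn: `C[CH:4]([NH2:3])[C:8](C)(N)[C:7](=O)O>>C/[CH:4]=[C:8](\C)N.O=[C:7](O)[NH2:3]`.

What can you read off it? C8 bears a methyl group, an amino group and the carboxyl carbon C7. Its neighbour C4 bears a methyl group and the amino nitrogen N3. Now follow the list of changes: C7-N3 forms, C8-C7 breaks, C4-N3 breaks, and C8-C4 rises to a double bond. One molecule goes in and two fragments come out, `C/C=C(\C)N` and `NC(=O)O`.

What would that cost? The forecaster pictured N3, C4, C8 and C7 as a ring of four atoms. The forecaster thought the electrons would have to be shuffled around this small ring in a way awkward for orbital overlap. The forecaster reasoned that four-centre rearrangements would be intrinsically costly. The forecaster judged that C7 would offer no good leaving group and that no conjugated system would spread out the partly broken bonds.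

Was any help in sight? The forecaster expected some from the carbonyl group at C7, since the nitrogen could approach it as a nucleophile. The forecaster thought the second amino group on C8 should stabilise the negative character developing there as C8-C7 breaks, but this is probably mistaken, since an amino group is a lone-pair donor that mainly stabilises positive charge on its carbon. The two methyl groups should make the forming double bond somewhat more stable. The forecaster concluded that these aids would relieve the cost only in part, given the charge separation that the step would demand.

And the geometry? The forecaster expected C4-N3 and C8-C7 to be stretched to the same extent, each about as far broken as the other. The new C7-N3 bond would be about as far from being made. That would put the transition state midway between reactant and products, clearly neither early nor late.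

Now turn to the calculation, and take the climb first. Energies are given in electronic energy at ωB97M-V/def2-TZVP//B3LYP-D3(BJ)/def2-SVP in the gas phase, unless something else is named, and a barrier is counted from the minimum at the reactant end of the path. Three methods can be set side by side here: the barrier in electronic energy above the minimum at the reactant end of the path in the gas phase, always with the saddle point and the minima on both sides as optimised at B3LYP-D3(BJ)/def2-SVP, comes to 62.1 kcal/mol at B3LYP-D3(BJ)/def2-SVP, 66.8 kcal/mol at M06-2X/def2-TZVP and 66.1 kcal/mol at ωB97M-V/def2-TZVP. The blind forecast of 56.0 kcal/mol for the barrier in electronic energy above the minimum at the reactant end of the path at ωB97M-V/def2-TZVP//B3LYP-D3(BJ)/def2-SVP in the gas phase lies 10.1 kcal/mol under the calculated value. For the step as a whole, the calculation yields a reaction energy of 1.1 kcal/mol in electronic energy between the minima at the two ends of the path at ωB97M-V/def2-TZVP//B3LYP-D3(BJ)/def2-SVP in the gas phase.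

Next come the distances, one bond at a time. Take C8-C7, where the optimised structures have a C8-C7 distance of 1.54 Å at the reactant end of the path and a C8-C7 distance of 1.83 Å at the transition state. The forecast of 2.05 Å for C8-C7 is 0.22 Å longer than the calculated value. Move on to C4-N3, which shows a C4-N3 distance of 1.46 Å at the reactant end of the path and a C4-N3 distance of 2.05 Å at the transition state. The forecast of 2.05 Å for C4-N3 is exactly the calculated value and counts as a hit. And C7-N3? In the computed path you meet a C7-N3 distance of 1.53 Å and a C7-N3 distance of 1.36 Å at the product end of the path.

How far has each bond come? The charges are IAO charges and the bond orders are of Wiberg's kind, in the IAO basis, at B3LYP-D3(BJ)/def2-SVP. The three bonds on the ring's edge stand at C7-N3 with a bond order of 0.83 at the transition state, C8-C7 with a bond order of 0.54 and C4-N3 with a bond order of 0.39. Between the two carbons of the fragment `C/[CH:4]=[C:8](\C)N` you find C8-C4 with a bond order of 1.20. Compare the two bonds that break: the bond order of C8-C7 at the transition state, 0.54, is larger than that of C4-N3, 0.39. Put as progress, C7-N3 stands at 70% of its change in bond order at the transition state. Likewise, C8-C7 stands at 41% of its change in bond order. For the third, C4-N3 stands at 61% of its change in bond order. So C4-N3 is further broken than C8-C7, whereas the forecaster expected the two to be about equally broken. And C7-N3 is closer to being made than the forecaster expected. Across the set, the three forming and breaking bonds have made 57% of their change in bond order on average, and the calculation reports a synchronicity of 0.86 at the transition state. What about the sequence? The path has a single stage, and along the path C7-N3 changes before C8-C7. Along the path C7-N3 changes before C4-N3.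

Where, then, does the saddle point sit between the two ends? The blind forecast that the transition state would be central holds: this is a central transition state.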